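`C/[C:1](CC#N)=[S+:3]\[O-:7].CC(=O)[C:4]#[CH:2]`

C1-C2 and O7-C4 have to be made, and no bond has to be broken outright, in `C/[C:1](CC#N)=[S+:3]\[O-:7].CC(=O)[C:4]#[CH:2]>>CC(=O)[C:4]1=[CH:2][C@:1](C)(CC#N)[S:3][O:7]1`. As drawn, from left to right, this step is a 1,3-dipolar cycloaddition of a sulfine (a thiocarbonyl oxide) to an alkyne.

Left side, molecule by molecule. The sulfine is `C/[C:1](CC#N)=[S+:3]\[O-:7]`. C1 is its carbon end: it carries a methyl group and a cyanomethyl group and is double-bonded to S3. S3 stands between C1 and O7 and has a formal positive charge, and O7 is the terminal atom, with a formal negative charge. The methylene carbon of the cyanomethyl group separates the cyano group from C1, and neither is a reacting atom. The alkyne is `CC(=O)[C:4]#[CH:2]`. C2 is its terminal carbon and carries one hydrogen. C4 is the inner alkyne carbon and carries the acetyl group, whose carbonyl stays as drawn.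

Now the bond changes. C1-C2 joins the carbon end of the sulfine to the hydrogen-bearing alkyne carbon. O7-C4 joins the terminal oxygen to the acetyl-bearing alkyne carbon. C1-S3 drops to a single bond, and C2-C4 drops to a double bond. At the saddle point the reacting atoms C1, C2, C4, O7 and S3 form a ring of five atoms.

The product is `CC(=O)[C:4]1=[CH:2][C@:1](C)(CC#N)[S:3][O:7]1`. Its new five-membered ring runs through C1, C2, C4, O7 and S3, with a double bond between C2 and C4 inside it. C1 is now a stereocentre bearing the methyl group, the cyanomethyl group, S3 and C2. C2 bears its hydrogen, C4 bears the acetyl group and O7, and S3 and O7 carry no formal charge.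

In this class two molecules meet at the saddle point; level, geometries and harmonic frequencies: B3LYP-D3(BJ)/def2-SVP; ideal gases, 298.15 K, 1 atm each; barriers count from the separated molecules. The Gibbs free energy of activation is the electronic barrier plus the changes in zero-point energy and thermal enthalpy, plus the entropy term, which is minus the temperature times the change in entropy. In electronic energy 10.0 kcal/mol, in free energy 24.3 kcal/mol: this reaction's correction comes to +14.3 kcal/mol. By itself the entropy term is +13.8 kcal/mol: two molecules that moved freely are one unit at the saddle point, and that motion is now vibration. In the 615 reactions counted for this class the median correction is +13.8 kcal/mol, four in five from +12.6 kcal/mol to +15.3 kcal/mol; here it lies inside that range. Among these reactions a correction of +13.8 kcal/mol brought the electronic barrier to the one in free energy, within a margin of 1.5 kcal/mol, in at least four cases in five. For this reaction the sum is 23.8 kcal/mol, the computed barrier 24.3 kcal/mol: a gap of 0.5 kcal/mol, inside the margin. Oxidised sulfur needs a larger basis than def2-SVP. This step's electronic barrier is better taken from ωB97M-V/def2-TZVP, which on the same geometries gives 20.3 kcal/mol.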